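The forecaster could see the structures, the bonds that change, the level and the medium; it could see no number of the calculation. The reaction as drawn is `c1ccc([C:9]2=[CH:8][CH:4]=[CH:5]C2)cc1.FC[CH:7]=[O:1]>>FC[C@H:7]1[C@H:5]2C[C@:9](c3ccccc3)([CH:8]=[CH:4]2)[O:1]1`.

As drawn, from left to right, this step is a hetero-Diels-Alder reaction of a diene with a heterodienophile.

Partner A is `[CH:4]1=[CH:5]C[C:9](c2ccccc2)=[CH:8]1`, which bears C4, C5, C8 and C9, and partner B is `[O:1]=[CH:7]CF`, which bears O1 and C7. Two bonds form, C5-C7 and C9-O1. C7 is the carbonyl carbon and carries the fluoromethyl group, and C9 carries the phenyl ring. In the drawn product C7-O1 drops to a single bond, C5-C4 and C8-C9 drop to single bonds, and C4-C8 rises to a double bond.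

How would somebody with only these drawings divide the work between the two new bonds? The forecaster reasoned that C7 is the electrophilic end of the carbonyl, made more so by the fluoromethyl group. It reasoned that the unsubstituted and open terminus C5 should reach C7 first. The forecaster thought that the phenyl group on C9 would stabilize the positive charge arising on the diene. It concluded that the carbon-oxygen bond could then lag behind. The forecaster expected C5-C7 to be clearly the shorter of the two forming bonds at the transition state. It also expected an early transition state, dominated by the one advanced carbon-carbon bond.

What should the height of the barrier depend on? The forecaster reasoned that a cyclic diene holds its termini ready for reaction. It thought that the fluoromethyl group would activate the aldehyde. The forecaster judged a carbonyl to be a weaker partner than a comparably polarized alkene. It assumed that part of the conjugation between the phenyl ring and the diene would be lost. The forecaster concluded that these opposing effects would fix the barrier.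

How high is the climb? Here the level is ωB97M-V/def2-TZVP//B3LYP-D3(BJ)/def2-SVP in the gas phase, energies are told in electronic energy and a barrier is measured from the separated molecules, save where something else is named. This step's numbers are for its exo transition state, which lies above the endo one. The calculation arrives at a 16.0 kcal/mol barrier at ωB97M-V/def2-TZVP//B3LYP-D3(BJ)/def2-SVP in the gas phase, in electronic energy, above the separated molecules. The blind forecast of 21.5 kcal/mol for the barrier in electronic energy above the separated molecules at ωB97M-V/def2-TZVP//B3LYP-D3(BJ)/def2-SVP in the gas phase came out 5.5 kcal/mol too high. For the step as a whole, the balance is a -14.1 kcal/mol reaction energy at ωB97M-V/def2-TZVP//B3LYP-D3(BJ)/def2-SVP in the gas phase, in electronic energy, between the separate, relaxed molecules of the two sides.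

In which direction does charge move between the two molecules? The frontier orbitals to compare are the HOMO of partner A at -5.5 eV at B3LYP-D3(BJ)/def2-SVP and the LUMO of partner B at -1.3 eV at B3LYP-D3(BJ)/def2-SVP. The gap from the HOMO of partner A to the LUMO of partner B at B3LYP-D3(BJ)/def2-SVP, 4.2 eV, is smaller than the gap from the HOMO of partner B to the LUMO of partner A at B3LYP-D3(BJ)/def2-SVP, 6.1 eV. The bond orders are of Wiberg's kind, in the IAO basis and the charges are IAO charges, at B3LYP-D3(BJ)/def2-SVP. Partner A has given up 0.31 e of charge at the transition state, and partner B has taken up 0.31 e of charge at the transition state.

What distances does the saddle point have? Its optimised structure has C5-C7 measuring 1.89 Å at the transition state. The forecast of 2.02 Å for C5-C7 came out 0.13 Å too long, which counts as a hit. The carbon-oxygen bond appears in the same structure with C9-O1 measuring 2.21 Å. The forecast of 2.48 Å for C9-O1 came out 0.27 Å too long. The finished bonds in the product are C5-C7 measuring 1.56 Å at the product end of the path and C9-O1 measuring 1.46 Å.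

How far has the electronic reorganisation gone at the saddle point? Within the old framework the computed structure shows C7-O1 with a bond order of 1.39 at the transition state and C4-C8 with a bond order of 1.48. The forming bonds show C5-C7 with a bond order of 0.55 and C9-O1 with a bond order of 0.25. C5-C7 stands at 57% of its change in bond order, and C9-O1 stands at 28% of its change in bond order. On average the two forming bonds stand at 43% of their change in bond order. The blind forecast that the transition state would be early does not hold: this is a central transition state.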